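`C[C:7]([CH:1]=[CH2:8])=[CH2:5].O=C1C=C(Cl)C(=O)[CH:6]=[CH:4]1`

Six carbon atoms make up the ring in which everything happens: C8, C1, C7 and C5 of the diene `[CH2:8]=[CH:1][C:7](=[CH2:5])C`, and C6 and C4 of the quinone `O=C1[CH:4]=[CH:6]C(=O)C(Cl)=C1`. C8-C6 forms and C5-C4 forms. C8-C1 drops to a single bond, C7-C5 drops to a single bond, and C6-C4 drops to a single bond, while C1-C7 rises to a double bond. The product is `CC1=CC[C@@H]2C(=O)C(Cl)=CC(=O)[C@@H]2C1`, and the transition state is the endo one. The chlorine stays on the other double bond of the quinone, which takes no part.

How high is the barrier? And what does that word stand for, once the kind of energy and the starting point of the count are allowed to vary? A convention comes before any value: unless something else is named, an energy here is an electronic energy at ωB97M-V/def2-TZVP on geometries from B3LYP-D3(BJ)/def2-SVP in the gas phase, and a barrier is counted from the separated molecules. On those terms the saddle point stands for an 11.8 kcal/mol barrier in electronic energy above the separated molecules at ωB97M-V/def2-TZVP//B3LYP-D3(BJ)/def2-SVP in the gas phase.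

Now the kind of energy, one at a time. With the vibrations in their ground state counted in, the result is a 13.4 kcal/mol barrier in electronic energy with zero-point energy above the separated molecules at ωB97M-V/def2-TZVP//B3LYP-D3(BJ)/def2-SVP in the gas phase. The thermal terms then give a 12.8 kcal/mol barrier in enthalpy above the separated molecules at ωB97M-V/def2-TZVP//B3LYP-D3(BJ)/def2-SVP in the gas phase. Next comes the quantity that enters the rate. The free energy of activation is the free energy of the transition state minus that of the point from which one counts. Computed in the plain way, it is a 26.9 kcal/mol barrier in free energy (harmonic, 1 atm) above the separated molecules at ωB97M-V/def2-TZVP//B3LYP-D3(BJ)/def2-SVP in the gas phase. Treating the soft vibrations differently leads to a 27.5 kcal/mol barrier in free energy (low modes after Grimme, 1 atm) above the separated molecules at ωB97M-V/def2-TZVP//B3LYP-D3(BJ)/def2-SVP in the gas phase. Changing the standard state as well leaves a 25.6 kcal/mol barrier in free energy (low modes after Grimme, 1 M) above the separated molecules at ωB97M-V/def2-TZVP//B3LYP-D3(BJ)/def2-SVP in the gas phase.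

From where is the count taken? The two molecules can meet in a complex ahead of the saddle point, and that complex is a second starting point. Counted from there, the calculation finds a 15.9 kcal/mol barrier in electronic energy above the complex of the two partners at ωB97M-V/def2-TZVP//B3LYP-D3(BJ)/def2-SVP in the gas phase. The matching free energy is an 18.3 kcal/mol barrier in free energy (low modes after Grimme, 1 M) above the complex of the two partners at ωB97M-V/def2-TZVP//B3LYP-D3(BJ)/def2-SVP in the gas phase.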